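`CC[C@@:4]1(c2ccccc2OC)[CH2:6][C:9](=O)[O:7]1`

C4 carries an ethyl group and an aryl ring with a methoxy group in the ortho position. The same carbon is bonded to the ring oxygen O7 and to the methylene carbon C6, and its four bonds leave it no hydrogen. Next to C6 stands C9, the carbonyl carbon of the ester group, and C9 is bonded in turn to O7. The lactone ring as drawn has four atoms. C4 is drawn with a defined configuration.

In full, with labels on the reacting atoms: `CC[C@@:4]1(c2ccccc2OC)[CH2:6][C:9](=O)[O:7]1>>CC[C:4](c1ccccc1OC)=[O:7].O=[C:9]=[CH2:6]`. The step drawn here, read from left to right, is a [2+2] cycloreversion of a beta-lactone to a ketene and a carbonyl compound.

What must change? C6-C4 breaks and O7-C9 breaks. C4-O7 rises to a double bond, and C6-C9 rises to a double bond. Each fragment takes two ring atoms: C4 and O7 end up in the aryl ketone, C6 and C9 in the ketene. The carbonyl oxygen on C9 stays on that carbon, and the ethyl group and the aryl ring stay on C4.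

Which bond should give way first? The forecaster reasoned from the groups on C4. Stretching C6-C4 ahead of O7-C9 should build positive charge at C4, and O7 and the aryl ring with its methoxy donor should both stabilise it. The negative charge left on C6 should spread into the neighbouring ester carbonyl as an enolate. The forecaster argued that both halves of this polarisation would be well accommodated. The forecaster concluded that C6-C4 would stretch well ahead, and that O7-C9 would give way only once the enolate expelled the oxygen.

What shape should the path have? That sequence should give a path in two stages through one saddle point, with a zwitterion-like region that would be no true minimum.

Where should the saddle point lie? The forecaster expected it to sit midway, with C6-C4 largely broken and O7-C9 only beginning to lengthen.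

And what should it cost? The forecaster judged the cleavage of a quaternary carbon-carbon bond to be costly, and it reasoned that the new carbonyl would compensate only in part. The barrier should carry that cost.

How are energies and bond orders counted in what comes next? Barriers are counted from the minimum at the reactant end of the path; unless something else is named they are given in electronic energy, in the gas phase, at B3LYP-D3(BJ)/def2-SVP. Bond orders are Wiberg bond orders in the IAO basis. The two bonds to watch on the climb are C6-C4 and O7-C9. At 26% of the stretch of the path in which the bonds change the electronic energy at B3LYP-D3(BJ)/def2-SVP in the gas phase is 38.7 kcal/mol above the minimum at the reactant end of the path, with C6-C4 at 2.03 Å (bond order 0.70), O7-C9 at 1.42 Å (0.91).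

Where on this stretch does the transition state lie? The transition state lies at 56% of the stretch of the path in which the bonds change. The blind forecast that the transition state would be central holds: judged by how far the bond changes have come, the transition state is central.

How high is that saddle point? The climb to it comes out as a barrier in electronic energy above the minimum at the reactant end of the path at B3LYP-D3(BJ)/def2-SVP in the gas phase that comes to 48.5 kcal/mol. Beside it stands a barrier in electronic energy above the minimum at the reactant end of the path at ωB97M-V/def2-TZVP//B3LYP-D3(BJ)/def2-SVP in the gas phase that comes to 56.2 kcal/mol. The blind forecast of 44.0 kcal/mol for the barrier in electronic energy above the minimum at the reactant end of the path at B3LYP-D3(BJ)/def2-SVP in the gas phase was 4.5 kcal/mol too low.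

Do the two ring bonds change together or one after the other? In the calculation, C6-C4 reaches half of its change at 42% of the stretch of the path in which the bonds change, and O7-C9 reaches half of its change at 64% of that stretch. At the transition state, C6-C4 is further along than O7-C9. On the sequence, the blind forecast that C6-C4 would change before O7-C9 along the path holds: along the path O7-C9 lags behind C6-C4.

How many stages does the path have? The forecast that the path would run in two stages does not hold: the path has a single stage.

What is left to read beyond the saddle point? The same two ring bonds, and the energy beside them. At 74% of the stretch of the path in which the bonds change the electronic energy at B3LYP-D3(BJ)/def2-SVP in the gas phase is 45.2 kcal/mol above the minimum at the reactant end of the path, with C6-C4 at 2.61 Å (bond order 0.09), O7-C9 at 1.80 Å (0.36). The point at 74% of that stretch is not the path's end: its energy stands 21.8 kcal/mol above the minimum at the product end of the path. The calculation gives a reaction energy of 23.4 kcal/mol in electronic energy between the minima at the two ends of the path at B3LYP-D3(BJ)/def2-SVP in the gas phase.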